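I start with what is drawn. In `C[C:1]#[N+:9][S-:8]`, C1 carries a methyl group and is triply bonded to N9. N9 bears the formal positive charge, and S8 at the end of the chain bears the formal negative charge. S8 has no other group on it. In `CO[CH:3]=[CH2:7]`, C3 carries a methoxy group and a single hydrogen. C7 is a plain methylene end. The two carbons are joined by a double bond.

I count the reacting ends. One partner offers C1 and S8. The other offers C3 and C7. Each end of the first must find an end of the second, and there are two ways to pair them. I write both down before going on.

On the substituted carbon at sulfur path, C1-C7 forms and S8-C3 forms. The product is `CO[C@@H:3]1[CH2:7][C:1](C)=[N:9][S:8]1`. On the substituted carbon at carbon path, C1-C3 forms and S8-C7 forms. The product is `CO[C@@H:3]1[CH2:7][S:8][N:9]=[C:1]1C`. Each drawn product holds a five-membered ring. The two products differ in where the methoxy-bearing carbon sits. In both paths the bond between C3 and C7 drops to a single bond, and the triple bond between C1 and N9 drops to a double bond. That is the fork, and I commit to it.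

What should the structures alone say about it? A forecaster looked at them blind. The forecaster reasoned that the filled orbital of the alkene would sit mainly on C7. The forecaster argued that the methoxy oxygen would push density onto that far end. The forecaster thought that the empty orbital of the other partner would sit mainly on C1. That match should join C1 to C7 and S8 to C3. The forecaster pictured positive character building on C3, where the methoxy group would help to carry it. The forecaster judged that the methyl group on C1 would sit badly beside the methoxy-bearing C3. The forecaster expected that the substituted carbon at sulfur path would have the lower barrier. Then the forecaster guessed a size for the gap between the two barriers.

Now the energies. The level is ωB97M-V/def2-TZVP//B3LYP-D3(BJ)/def2-SVP in the gas phase and the energies are given in electronic energy, unless something else is named; a barrier is counted from the separated molecules.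

The blind forecast that the substituted carbon at sulfur path would have the lower barrier holds: the barrier in electronic energy above the separated molecules at ωB97M-V/def2-TZVP//B3LYP-D3(BJ)/def2-SVP in the gas phase on the substituted carbon at sulfur path, 9.1 kcal/mol, is lower than that on the substituted carbon at carbon path, 13.7 kcal/mol.

I put the two barriers side by side. The substituted carbon at sulfur path is favoured over the substituted carbon at carbon path, of the paths computed, and the barrier in electronic energy above the separated molecules at ωB97M-V/def2-TZVP//B3LYP-D3(BJ)/def2-SVP in the gas phase of the substituted carbon at carbon path lies 4.6 kcal/mol above that of the substituted carbon at sulfur path.

On the size of that gap, the blind forecast of 3.5 kcal/mol for the gap by which the substituted carbon at sulfur path would lie below the other, both barriers taken in electronic energy above the separated molecules at ωB97M-V/def2-TZVP//B3LYP-D3(BJ)/def2-SVP in the gas phase, came out 1.1 kcal/mol too small, which counts as a hit.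

I have the heights. Now I want the geometry behind them, one path at a time. The optimised structure on the path with sulfur at the substituted carbon has 2.19 Å for C1-C7 and 3.02 Å for S8-C3 at the transition state of the substituted carbon at sulfur path.

Distances alone leave me short of what I want. I also need to know how far each bond has come. By bond order is meant the Wiberg bond order in the IAO basis, at B3LYP-D3(BJ)/def2-SVP. Here C1-C7 stands at 30% of its change in bond order at the transition state of the substituted carbon at sulfur path, and S8-C3 stands at 19% of its change in bond order.

I turn to the other fork and ask the same two questions. Its optimised structure has 2.16 Å for C1-C3 and 2.68 Å for S8-C7 at the transition state of the substituted carbon at carbon path. By bond order, C1-C3 stands at 34% of its change in bond order, and S8-C7 stands at 31% of its change in bond order.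

Where do these two saddle points stand between the partners and the rings? The transition state is early in both paths.

Next I go to the far side of each path, to the closed rings. The reaction energy in electronic energy between the separate, relaxed molecules of the two sides at ωB97M-V/def2-TZVP//B3LYP-D3(BJ)/def2-SVP in the gas phase on the substituted carbon at sulfur path, -49.2 kcal/mol, is lower than that on the substituted carbon at carbon path, -45.4 kcal/mol.

I take one last look at the two barriers in the calculation, and the barrier in electronic energy above the separated molecules at B3LYP-D3(BJ)/def2-SVP in the gas phase on the substituted carbon at sulfur path, 3.8 kcal/mol, is lower than that on the substituted carbon at carbon path, 8.7 kcal/mol.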